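How far along its path does the saddle point of this step lie, and does it go with the other steps of its class?

Start with what the drawing tells us, and take the reaction as it stands: `[Cl:4][C:1][Cl:8].CC(C)(c1cccc([N+](=O)[O-])c1)[C:7]#[CH:3]>>CC(C)(c1cccc([N+](=O)[O-])c1)[C:7]1=[CH:3][C@@:1]1([Cl:4])[Cl:8]`. Look at the three labelled carbons in turn. C1 is the carbon of the left-hand partner, and the only atoms it bears are two chlorines, Cl4 and Cl8: it has neither a hydrogen nor a carbon on it. C3 is the terminal carbon of the triple bond and carries one hydrogen atom. C7 is the other carbon of the triple bond. It carries no hydrogen, and its one substituent is a quaternary carbon. That quaternary carbon bears two methyl groups and a benzene ring, and the ring has a nitro group in the meta position to it. In the nitro group, as drawn, nitrogen has a formal positive charge and one oxygen a formal negative charge. The two ends of the triple bond are therefore unlike: C3 bears a hydrogen, and C7 bears a carbon substituent.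

The step drawn here, read from left to right, is an addition of a singlet carbene to an alkyne (a cyclopropene forms).

Now follow the bonds between the two sides of the drawing. Two bonds form: C1-C3 forms, C1-C7 forms, and both new bonds end on C1. C3 and C7 stay bonded to one another; C3-C7 is drawn triple in the alkyne and double in the product. Nothing breaks in the drawing. Both chlorines remain on C1, which has two bonds as drawn on the left and four on the right, to Cl4, Cl8, C3 and C7. The hydrogen stays on C3, and the quaternary carbon stays on C7, with the double bond between these two atoms. The product is drawn with a three-membered ring. Its ring atoms are C1, C3 and C7. The two methyl groups, the benzene ring and the nitro group appear in the same form on both sides, and each atom of the two partners is still present in the product.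

Energies are electronic, at B3LYP-D3(BJ)/def2-SVP in the gas phase, counted from the complex of the two partners; how far a bond has come means the share made of its change in Wiberg bond order between the path's two ends. The step has a barrier of 3.3 kcal/mol and a reaction energy of -67.1 kcal/mol. At the saddle point C1-C3 measures 2.61 Å (bond order 0.26) and C1-C7 measures 2.15 Å (bond order 0.28). On the mean the two forming bonds have come 26% of their way at the saddle point; the 45 steps of its class computed alike show a median of 26%, eight of ten between 18% and 31%: this step lies inside that span. Halved at the median of their reaction energies, -66.8 kcal/mol, these steps show a median of 26% at the saddle points of the more downhill half and of 24% in the other half: 2 points apart, the more downhill half the further along, but step by step the tie runs the other way (a correlation of +0.56 between reaction energy and progress): in this class the two halves do not part clearly; this step is of the more downhill half. Beside two other classes computed alike, from the most downhill on, each with its median reaction energy and the median of how far the bonds have come at its saddle points: this step's class, 45 steps: -66.8 kcal/mol, 26%; a Claisen-type [3,3]-sigmatropic rearrangement of an allyl vinyl or allyl aryl ether, sulfide or amine, 2,117 steps: -16.3 kcal/mol, 44%; a cheletropic loss of carbon monoxide from a cyclic ketone to a diene, 333 steps: +28.4 kcal/mol, 58%. A next step of this step's class has 8 points to allow for around the class's median: eight of ten or more of its steps keep within that.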